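Both reactions keep the same partner, `C=S`, and the same four-carbon chain in the diene, and in both the same two bonds have to form. Take the methyl member as drawn: `C[C:3]([CH:8]=[CH2:7])=[CH2:5].[CH2:9]=[S:2]>>C[C:3]1=[CH:8][CH2:7][CH2:9][S:2][CH2:5]1`. C7-C9 forms and C5-S2 forms, and the product is a ring of six atoms, one of them sulfur. In the same step, C9-S2 drops to a single bond, C7-C8 drops to a single bond, C3-C5 drops to a single bond, and C8-C3 rises to a double bond.

The second diene is `[CH2:7]=[CH:8][C:3](=[CH2:5])O[Si](C)(C)C`. One thing has been swapped: the methyl group on C3 gives way to a trimethylsiloxy group, attached through its oxygen. Where does that put the change? C3 takes neither new bond. It is bonded to C5, which gains the bond to S2, and it stands two bonds from C7, the other carbon that gains a bond.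

What has to be known before anyone speaks of an effect? Do the two barriers differ at all? Do the two new bonds keep the same balance? Does any reacting atom register the swap?

Energies need a convention: unless something else is named, barriers are counted from the separated molecules and given in electronic energy, in the gas phase, at ωB97M-V/def2-TZVP//B3LYP-D3(BJ)/def2-SVP. For these two dienes, going from the methyl member to the trimethylsiloxy member lowers the barrier in electronic energy above the separated molecules at ωB97M-V/def2-TZVP//B3LYP-D3(BJ)/def2-SVP in the gas phase by 1.2 kcal/mol, from 7.5 kcal/mol to 6.3 kcal/mol. Does a second level give the same order? Here the barrier in electronic energy above the separated molecules at B3LYP-D3(BJ)/def2-SVP in the gas phase for the trimethylsiloxy member, -1.1 kcal/mol, is lower than that for the methyl member, 1.5 kcal/mol.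

Now the transition states, and a word on terms for them: the charges are IAO charges and the bond orders are of Wiberg's kind, in the IAO basis, at B3LYP-D3(BJ)/def2-SVP. The group stands next to C5. The next bond to ask about is C5-S2, set beside C7-C9. Does either one run ahead in either member? C7-C9 and C5-S2 are about equally far along at the transition state of the methyl member, and at the transition state of the trimethylsiloxy member, C7-C9 and C5-S2 are about equally far along. Where on the path do the two saddle points stand? The transition state is early in both members.

What of the lengths of the two new bonds, and of the charges on C7, C9 and S2? The two members are about the same in the C7-C9 distance, the C5-S2 distance, the charge on C7, the charge on C9 and the charge on S2, all at the transition state. And where does each step end, once the ring has closed? The reaction energy in electronic energy between the separate, relaxed molecules of the two sides at ωB97M-V/def2-TZVP//B3LYP-D3(BJ)/def2-SVP in the gas phase for the methyl member, -47.9 kcal/mol, and that for the trimethylsiloxy member, -47.5 kcal/mol, are about the same.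

One reacting atom is still unchecked: C5, the neighbour of C3. The charge on C5 at the transition state of the methyl member, -0.25 e, is more positive than that at the transition state of the trimethylsiloxy member, -0.30 e.

Does the charge on C5 go along with the barrier in this pair?

In this pair the lower barrier in electronic energy above the separated molecules at ωB97M-V/def2-TZVP//B3LYP-D3(BJ)/def2-SVP in the gas phase goes with the more negative charge on C5 at the transition state.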